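Note to self, this one is worth keeping for the barrier bookkeeping. Groups at the reacting atoms, read off `C=CC[N:6]=[N+:4]=[N-:2].C[C:1]#[C:8]C(F)F>>C=CC[n:6]1[n:4][n:2][c:8](C(F)F)[c:1]1C`: N6, one end of the azide chain, carries the allyl group, and N2, the other end, carries no substituent, only the formal negative charge. The central N4 has the formal positive charge. On the alkyne, C1 bears a methyl group and C8 a difluoromethyl group, and neither carbon bears a hydrogen. The step drawn here, read from left to right, is a 1,3-dipolar cycloaddition of an azide to an alkyne. The bonds to make are N6-C1 and N2-C8, one at each end of the azide chain. At the saddle point N6, N4, N2, C8 and C1 form a ring of five atoms. N6-N4 and N4-N2, both drawn double in the azide, and the triple bond C1-C8 are all drawn as ring bonds in the product `C=CC[n:6]1[n:4][n:2][c:8](C(F)F)[c:1]1C`. That product is a triazole in which the allyl group on N6 stands next to the methyl group on C1, and the difluoromethyl group on C8 stands next to N2. Electronic energies in the gas phase, barriers from the complex of the two partners; both levels on geometries from B3LYP-D3(BJ)/def2-SVP. +1.6 kcal/mol: by so much this step's barrier moves from B3LYP-D3(BJ)/def2-SVP, 19.1 kcal/mol, to B3LYP-D3(BJ)/def2-TZVP, 20.7 kcal/mol. That move has a median of +2.0 kcal/mol in its class (34 steps computed alike) and runs from +1.6 kcal/mol to +2.3 kcal/mol in eight of ten: this step lies at the lower edge of that span. For a next step computed alike expect the barrier at B3LYP-D3(BJ)/def2-TZVP within 0.4 kcal/mol of its barrier at B3LYP-D3(BJ)/def2-SVP plus the class's median: of the steps counted, eight of ten or more bear that out. Two distances for this step: 1.6 kcal/mol between its barriers at B3LYP-D3(BJ)/def2-SVP and at B3LYP-D3(BJ)/def2-TZVP as they stand, 0.4 kcal/mol once the median is added (21.1 kcal/mol): the latter is within the allowance. This step is itself among the 34 steps counted.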